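In `Br[C:2]#[N+:4][O-:5]` a bromine sits on C2, which is joined by a triple bond to N4, and N4 is joined to O5. In `COB(OC)[C:9]#[CH:7]` the triple bond C9-C7 has two unlike ends: C9 carries boron with its two methoxy groups, and C7 carries hydrogen. The reactive ends of the first molecule are C2 and O5, and each of them can meet either end of the alkyne. The fork is this: C2 takes one alkyne carbon and O5 takes the other. Either way, the product holds a ring of five atoms: C2, N4, O5, C7 and C9.

On the substituted carbon at carbon path, `Br[C:2]#[N+:4][O-:5].COB(OC)[C:9]#[CH:7]>>COB(OC)[c:9]1[c:2](Br)[n:4][o:5][cH:7]1`, C2-C9 forms and O5-C7 forms. The carbon with boron then stands next to the carbon with bromine, and the carbon with hydrogen stands on oxygen. On the substituted carbon at oxygen path, `Br[C:2]#[N+:4][O-:5].COB(OC)[C:9]#[CH:7]>>COB(OC)[c:9]1[o:5][n:4][c:2](Br)[cH:7]1`, C2-C7 forms and O5-C9 forms. Here the carbon with boron stands on oxygen, and the carbon with hydrogen stands next to the carbon with bromine. Bromine stays on C2, boron on C9 and hydrogen on C7 throughout.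

By bond order is meant the Wiberg bond order in the IAO basis, by charge the IAO charge, at B3LYP-D3(BJ)/def2-SVP. Three questions are open. How far have the new bonds come at each transition state? How high is each barrier? And what, at the transition states, sets one path apart from the other?

At each transition state the reacting atoms form a ring of five atoms. For the bonds to C9 and C7 on the carbon path, C2-C9 has made 18% of its change in bond order at the transition state of the substituted carbon at carbon path, and O5-C7 has made 18% of its change in bond order. Turning to the bonds C2-C7 and O5-C9, C2-C7 has made 20% of its change in bond order at the transition state of the substituted carbon at oxygen path, and O5-C9 has made 12% of its change in bond order.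

Now the energies. Here the level is ωB97M-V/def2-TZVP//B3LYP-D3(BJ)/def2-SVP in the gas phase, energies are told in electronic energy and a barrier is measured from the separated molecules, save where something else is named. For the two transition states, the barrier in electronic energy above the separated molecules at ωB97M-V/def2-TZVP//B3LYP-D3(BJ)/def2-SVP in the gas phase on the substituted carbon at oxygen path, 8.6 kcal/mol, and that on the substituted carbon at carbon path, 9.2 kcal/mol, are about the same. The barrier in electronic energy above the separated molecules at ωB97M-V/def2-TZVP//B3LYP-D3(BJ)/def2-SVP in the gas phase of the substituted carbon at carbon path and that of the substituted carbon at oxygen path lie 0.6 kcal/mol apart, which counts as about the same. On this pair of paths, the substituted carbon at oxygen path and the substituted carbon at carbon path lie too close to name a winner.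

What of the transition states themselves? The transition state is early in both paths. Within one path the two new bonds can be set side by side: at the transition state of the substituted carbon at carbon path, O5-C7 and C2-C9 are about equally far along. Next come the two atoms of the first molecule that take the new bonds, C2 and O5: the two paths are about the same in the charge on C2 and the charge on O5, all at the transition state. The alkyne carbons exchange their roles between the paths, as C7 meets C2 on one path and O5 on the other, while C9 does the reverse. What charges do they carry? The calculation places C7 with a charge of -0.20 e at the transition state of the substituted carbon at oxygen path and C9 with a charge of -0.11 e. The rival transition state carries C9 with a charge of -0.18 e at the transition state of the substituted carbon at carbon path and C7 with a charge of -0.14 e.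

The products are isomers. In `COB(OC)[c:9]1[cH:7][o:5][n:4][c:2]1Br` the ring carbons with bromine and boron are neighbours, and in `COB(OC)[c:9]1[cH:7][c:2](Br)[n:4][o:5]1` C7 with its hydrogen stands between them. For these two rings, the reaction energy in electronic energy between the separate, relaxed molecules of the two sides at ωB97M-V/def2-TZVP//B3LYP-D3(BJ)/def2-SVP in the gas phase on the substituted carbon at oxygen path, -88.6 kcal/mol, and that on the substituted carbon at carbon path, -88.0 kcal/mol, are about the same. There remains the pair of barriers from the level of the geometries: the barrier in electronic energy above the separated molecules at B3LYP-D3(BJ)/def2-SVP in the gas phase on the substituted carbon at oxygen path, 3.3 kcal/mol, is lower than that on the substituted carbon at carbon path, 4.9 kcal/mol.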